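`Fc1ccc([C@H:7]([CH2:9][CH:4]=[CH2:5])[CH:1]=[CH2:6])cc1>>Fc1ccc(/[CH:7]=[CH:1]\[CH2:6][CH2:5][CH:4]=[CH2:9])cc1`

`c1ccc(O[C@@H:7]([CH2:9][CH:4]=[CH2:5])[CH:1]=[CH2:6])cc1>>c1ccc(O/[CH:7]=[CH:1]\[CH2:6][CH2:5][CH:4]=[CH2:9])cc1`

The pair shown is made of two reactions of a single class: from left to right as drawn, a Cope rearrangement each time.

Both reactions work on the same stretch of six carbons: C5, C4, C9, C7, C1 and C6. On the left-hand side of the 4-fluorophenyl member and of the phenoxy member, C7 is a saturated carbon with one hydrogen. It carries a vinyl arm, C1 and C6, and an allyl arm, C9, C4 and C5. The double bonds lie at the two ends, C5-C4 and C1-C6. The right-hand side of each is an open chain: C7 double-bonded to C1, then methylene carbons C6 and C5, then C4 double-bonded to a terminal C9. The new bond is C5-C6, which forms between the two old chain ends. C9-C7 breaks. C4-C9 and C7-C1 each rise to a double bond, while C5-C4 and C1-C6 each drop to a single bond. The changed group stands on C7, an atom whose bonds change, on both sides. In the 4-fluorophenyl member, a ring carbon is attached straight to C7, and fluorine sits on the ring carbon opposite. In the phenoxy member, oxygen is attached to C7, and a plain benzene ring is attached to that oxygen.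

Reaction energies are ranked with their signs, the more negative being the lower, and not ranked at 1.0 kcal/mol or less apart; at neither level is a structure relaxed again: reactants and products stand as optimised at B3LYP-D3(BJ)/def2-SVP; the reaction energies compared are electronic ones, for the gas phase; a reaction energy is, for both members, the difference between the reactant and the product, each at its lowest located minimum, left-hand side subtracted from right-hand side.

At B3LYP/def2-SVP the reaction energy of the 4-fluorophenyl member is -4.8 kcal/mol and that of the phenoxy member -3.1 kcal/mol; the 4-fluorophenyl member's reaction energy is the lower of the two, by 1.7 kcal/mol.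

The 4-fluorophenyl member's reaction energy at B3LYP-D3(BJ)/def2-SVP amounts to -4.4 kcal/mol, the phenoxy member's to -3.9 kcal/mol; the two differ by 0.5 kcal/mol: too close to call.

The difference, the phenoxy member's reaction energy less the 4-fluorophenyl member's, is itself a reaction energy: that of a formal exchange, the phenoxy member's reaction run forwards and the 4-fluorophenyl member's run backwards.

Between B3LYP/def2-SVP and B3LYP-D3(BJ)/def2-SVP the shifts in reaction energy are +0.4 kcal/mol for the 4-fluorophenyl member, -0.8 kcal/mol for the phenoxy member; that takes the difference from +1.7 kcal/mol to +0.5 kcal/mol: a change of 1.2 kcal/mol.

Within the class (249 counted pairs from 192 reactions), 0.9 kcal/mol is the median size of a difference's change, 1.2 kcal/mol that of a reaction energy's shift; in eight pairs out of ten the change is 1.7 kcal/mol or less; of 201 pairs with a lower member at B3LYP/def2-SVP, that member is still the lower at B3LYP-D3(BJ)/def2-SVP in 160, the other one in 2, and the call is too close in 39; this pair is part of that count.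

Given a further pair from this class, no correction is applied: the difference at B3LYP/def2-SVP is taken over at B3LYP-D3(BJ)/def2-SVP, and eight times out of ten that misses by 1.7 kcal/mol or less; the lower member stays the lower in 160 of 201 pairs that can be ranked; for a single reaction energy the median shift is 1.2 kcal/mol, above the difference's 0.9 kcal/mol yet under two times that; agreement between the two settings is counted; the accuracy of either level is a separate matter.

For this pair the rule is off by 1.2 kcal/mol, a miss within the 1.7 kcal/mol that covers eight pairs in ten; the 4-fluorophenyl member lies lower at B3LYP/def2-SVP, while at B3LYP-D3(BJ)/def2-SVP no lower member can be named.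

How often such an estimate holds was counted on some computed cases of the class; for further cases it may hold less often.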